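In `C/[N:3]=[C:9](\C)[O:6][c:8]1ccccc1C(F)(F)F>>C[N:3]([C:9](C)=[O:6])[c:8]1ccccc1C(F)(F)F`, the bond to be made is C8-N3 and the bond to be broken is C8-O6.

As drawn, from left to right, this step is a Chapman rearrangement.

What are the two molecules? The reactant, `C/[N:3]=[C:9](\C)[O:6][c:8]1ccccc1C(F)(F)F`, is an aryl imidate. Its C9 carries a methyl group, a double bond to N3 and a single bond to O6, and O6 links C9 to the ring carbon C8. The product, `C[C:9](=[O:6])[N:3](C)[c:8]1ccccc1C(F)(F)F`, is an amide. Its C9 carries the same methyl group, with a double bond to O6 and a single bond to N3, and N3 is bonded to C8. Both structures hold the same atoms: one molecule goes in, and one isomer of it comes out. Neither structure carries a formal charge.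

What happens to the bonds at C9? O6-C9 rises to a double bond. C9-N3 drops to a single bond. C9 is bonded to both O6 and N3 in the reactant and in the product. In the reactant, the chain of reacting atoms runs from C8 through O6 and C9 to N3. In the product, the ring with its trifluoromethyl group stands on N3, and O6 is bonded to C9 alone. The ring has moved from O6 to N3, and it keeps all of its own bonds.

Which groups sit on the reacting atoms and next to them? N3 bears a methyl group on both sides of the reaction, and so does C9. O6 bears no group of its own. C8 is a ring carbon with no hydrogen on it. One of its two ring neighbours bears the trifluoromethyl group, and the other bears a hydrogen. The remaining ring carbons carry hydrogens as well.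

How far have C8-N3 and C8-O6 come at the saddle point of this step?

Energies are electronic, at B3LYP-D3(BJ)/def2-SVP in the gas phase, counted from the minimum at the reactant end of the path; how far a bond has come means the share made of its change in Wiberg bond order between the path's two ends. The step has a barrier of 36.7 kcal/mol and a reaction energy of -17.6 kcal/mol. At the saddle point C8-N3 measures 1.79 Å (bond order 0.54) and C8-O6 measures 1.64 Å (bond order 0.63). On the mean the two forming and breaking bonds have come 45% of their way at the saddle point; the 126 steps of its class computed alike show a median of 46%, eight of ten between 45% and 47%: this step lies at the lower edge of that span, within a point of its end. Up to a reaction energy of -18.7 kcal/mol, their median, these steps make up the more downhill half, with saddle points at a median of 46%; the other half at 46%: within a point of each other: in this class the two halves do not part; this step is of the less downhill half. Its class beside two others computed alike, in the order of their median reaction energies; each gives that median and the median of how far the bonds have come at the saddle points: 359 steps of the kind a 1,3-dipolar cycloaddition of an azimine to an alkyne: -50.3 kcal/mol, 30%; this step's own class, 126 steps: -18.7 kcal/mol, 46%; 136 steps of the kind a 1,3-shift of a silyl group from carbon to oxygen: -7.9 kcal/mol, 54%. Eight of ten or more of the steps of this step's class keep within one point of its median; allow for as much on a next step of the class.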